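Look at this step with me: `CO[C:7](=O)[C@@:4]1(C)[CH:3]=[CH:1][CH:5]=[C:6]1OC(F)(F)F>>CO[C:7](=O)[C@@H:3]1[C:4](C)=[C:6](OC(F)(F)F)[CH:5]=[CH:1]1`. The bond C7-C3 has to be made, and the bond C7-C4 has to be broken. As drawn, from left to right, this step is a [1,5]-sigmatropic shift of an acyl group around a cyclopentadiene ring.

What can you read off the drawing? The ring has five carbons: C4, C3, C1, C5 and C6. C7 is the ester carbon, and it starts on C4, which also carries the methyl group. C3 is a ring neighbour of C4 and holds one hydrogen. C6 carries the trifluoromethoxy group. On the product side, C3 keeps its hydrogen and holds the ester group. C4-C6 rises to a double bond and C1-C5 rises to a double bond, while C3-C1 drops to a single bond and C5-C6 drops to a single bond.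

Where do the structures for the energies come from? The saddle point and the minima on both sides were optimised at B3LYP-D3(BJ)/def2-SVP in the gas phase, and each of the five other levels is a single point on those structures. What is open, then? How far does the barrier differ from level to level? And what does the reaction energy read at each one? You need one convention to start: unless something else is named, an energy here is an electronic energy at B3LYP-D3(BJ)/def2-SVP in the gas phase and a barrier is counted from the reactant at its lowest located minimum.

Take the levels by name, one family after another, and the shifts first. Your first stop belongs to the family of the geometry's own level, with the suffix gone from its name and another basis set.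

In electronic energy in the gas phase, the change from B3LYP-D3(BJ)/def2-SVP to B3LYP/6-31G(d)//B3LYP-D3(BJ)/def2-SVP moves the barrier, counted from the reactant at its lowest located minimum, by 0.1 kcal/mol: the two values count as about the same.

The second stop stays in that family and keeps the suffix, on another basis set.

In electronic energy in the gas phase, the change from B3LYP-D3(BJ)/def2-SVP to B3LYP-D3(BJ)/def2-TZVP//B3LYP-D3(BJ)/def2-SVP raises the barrier, counted from the reactant at its lowest located minimum, by 1.4 kcal/mol.

The third stop is a different family, on the basis set of your first stop.

In electronic energy in the gas phase, the change from B3LYP-D3(BJ)/def2-SVP to M06-2X/6-31G(d)//B3LYP-D3(BJ)/def2-SVP moves the barrier, counted from the reactant at its lowest located minimum, by 0.1 kcal/mol: the two values count as about the same.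

The fourth is one more family, on the basis set of the geometry's own level.

In electronic energy in the gas phase, the change from B3LYP-D3(BJ)/def2-SVP to PBE0-D3(BJ)/def2-SVP//B3LYP-D3(BJ)/def2-SVP lowers the barrier, counted from the reactant at its lowest located minimum, by 1.5 kcal/mol.

The fifth is a further family, on the basis set of your second stop.

In electronic energy in the gas phase, the change from B3LYP-D3(BJ)/def2-SVP to ωB97X-D/def2-TZVP//B3LYP-D3(BJ)/def2-SVP raises the barrier, counted from the reactant at its lowest located minimum, by 2.3 kcal/mol.

Now, how high is the barrier itself at each stop? Keep the same order in mind. Level after level on the same structures (the saddle point and the minima on both sides, from B3LYP-D3(BJ)/def2-SVP), the barrier in electronic energy above the reactant at its lowest located minimum in the gas phase reads 27.8 kcal/mol at B3LYP-D3(BJ)/def2-SVP, 27.7 kcal/mol at B3LYP/6-31G(d), 29.2 kcal/mol at B3LYP-D3(BJ)/def2-TZVP, 27.9 kcal/mol at M06-2X/6-31G(d), 26.3 kcal/mol at PBE0-D3(BJ)/def2-SVP and 30.1 kcal/mol at ωB97X-D/def2-TZVP.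

And the reaction energy, in that same order? The step starts with a -4.0 kcal/mol reaction energy at B3LYP-D3(BJ)/def2-SVP in the gas phase, in electronic energy, between the reactant and the product, each at its lowest located minimum. Your first stop brings a -5.4 kcal/mol reaction energy at B3LYP/6-31G(d)//B3LYP-D3(BJ)/def2-SVP in the gas phase, in electronic energy, between the reactant and the product, each at its lowest located minimum. The second stop brings a -4.2 kcal/mol reaction energy at B3LYP-D3(BJ)/def2-TZVP//B3LYP-D3(BJ)/def2-SVP in the gas phase, in electronic energy, between the reactant and the product, each at its lowest located minimum. The third stop brings a -3.4 kcal/mol reaction energy at M06-2X/6-31G(d)//B3LYP-D3(BJ)/def2-SVP in the gas phase, in electronic energy, between the reactant and the product, each at its lowest located minimum. The fourth stop brings a -4.2 kcal/mol reaction energy at PBE0-D3(BJ)/def2-SVP//B3LYP-D3(BJ)/def2-SVP in the gas phase, in electronic energy, between the reactant and the product, each at its lowest located minimum. The fifth stop brings a -4.1 kcal/mol reaction energy at ωB97X-D/def2-TZVP//B3LYP-D3(BJ)/def2-SVP in the gas phase, in electronic energy, between the reactant and the product, each at its lowest located minimum.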